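What do the drawings fix before any energy is known? The step as drawn is `C=C[N:2]=[N+:7]=[N-:1].c1coc(C[C:4]#[CH:6])n1>>C=C[n:2]1[n:7][n:1][cH:6][c:4]1Cc1ncco1`. On the azide, N2 carries the vinyl group, N1 is the terminal nitrogen and N7 stands between them. On the alkyne, C6 is the terminal carbon with its hydrogen, and C4 carries a methylene group that links it to an oxazole ring. N2-C4 forms and N1-C6 forms, so the vinyl group and the methylene arm end up on neighbouring ring atoms. The product holds a new five-membered ring of three nitrogens and two carbons.

The step drawn here, read from left to right, is a 1,3-dipolar cycloaddition of an azide to an alkyne.

How high should the climb be? The forecaster reasoned that conjugation with the vinyl group would stabilise the azide and raise the barrier. It reasoned that the methylene link would keep the oxazole ring from polarising the triple bond. It expected contact between the arm and the vinyl group to push the barrier upward. And how far down should the product lie? The forecaster argued that two pi bonds would give way to two sigma bonds, and it expected the product to lie well below the reactants.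

A number needs a convention before it can answer either question. What follows is electronic energy at ωB97M-V/def2-TZVP on geometries from B3LYP-D3(BJ)/def2-SVP in the gas phase, with each barrier counted from the separated molecules, wherever nothing else is named. The climb to the saddle point comes out as an 18.1 kcal/mol barrier above the separated molecules, in electronic energy at ωB97M-V/def2-TZVP//B3LYP-D3(BJ)/def2-SVP in the gas phase. The blind forecast of 26.0 kcal/mol for the barrier in electronic energy above the separated molecules at ωB97M-V/def2-TZVP//B3LYP-D3(BJ)/def2-SVP in the gas phase lies 7.9 kcal/mol over the calculated value.

Does that figure stay put when the level changes? The barrier in electronic energy above the separated molecules in the gas phase, always with the saddle point and the minima on both sides as optimised at B3LYP-D3(BJ)/def2-SVP, comes to 10.9 kcal/mol at B3LYP-D3(BJ)/def2-SVP, 10.9 kcal/mol at PBE0-D3(BJ)/def2-SVP, 15.3 kcal/mol at ωB97X-D/def2-SVP and 18.1 kcal/mol at ωB97M-V/def2-TZVP. How far does each entry sit from the geometry's own level? From B3LYP-D3(BJ)/def2-SVP to PBE0-D3(BJ)/def2-SVP//B3LYP-D3(BJ)/def2-SVP the barrier, counted from the separated molecules, moves by 0.0 kcal/mol: the two values count as about the same; both barriers are in electronic energy in the gas phase. One further functional needs the same check. With B3LYP-D3(BJ)/def2-SVP as the reference, ωB97X-D/def2-SVP//B3LYP-D3(BJ)/def2-SVP gives a barrier, counted from the separated molecules, that is 4.4 kcal/mol higher, in electronic energy in the gas phase.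

What of a surrounding medium? Going from the gas phase to a conductor-like polarizable continuum model of acetonitrile at B3LYP-D3(BJ)/def2-SVP, in electronic energy, raises the barrier, counted from the separated molecules, by 2.6 kcal/mol, and going from the gas phase to the SMD (solvation model based on density) continuum model of acetonitrile at B3LYP-D3(BJ)/def2-SVP, in electronic energy, raises the barrier, counted from the separated molecules, by 1.3 kcal/mol. A second solvent gets the same two tests. Going from the gas phase to a conductor-like polarizable continuum model of toluene at B3LYP-D3(BJ)/def2-SVP, in electronic energy, raises the barrier, counted from the separated molecules, by 1.5 kcal/mol, while going from the gas phase to the SMD (solvation model based on density) continuum model of toluene at B3LYP-D3(BJ)/def2-SVP, in electronic energy, moves the barrier, counted from the separated molecules, by 0.0 kcal/mol: the two values count as about the same.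

Where, then, does the step lead? The path shows a -66.8 kcal/mol reaction energy between the minima at the two ends of the path, in electronic energy at B3LYP-D3(BJ)/def2-SVP in the gas phase. The same path carries a -67.9 kcal/mol reaction energy between the minima at the two ends of the path, in electronic energy at ωB97M-V/def2-TZVP//B3LYP-D3(BJ)/def2-SVP in the gas phase. The calculation adds a -73.5 kcal/mol reaction energy between the separate, relaxed molecules of the two sides, in electronic energy at ωB97M-V/def2-TZVP//B3LYP-D3(BJ)/def2-SVP in the gas phase. The blind forecast of -58.0 kcal/mol for the reaction energy in electronic energy between the separate, relaxed molecules of the two sides at ωB97M-V/def2-TZVP//B3LYP-D3(BJ)/def2-SVP in the gas phase lies 15.5 kcal/mol over the calculated value.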